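A nitro group on one alkene carbon, a cyclopropyl group on the other, and a methylene end beside a positive nitrogen: that is what you read off the reacting atoms in `[CH:3]#[N+:7][CH2-:1].O=[N+]([O-])/[CH:5]=[CH:9]/C1CC1>>O=[N+]([O-])[C@H:5]1[CH2:1][N:7]=[CH:3][C@@H:9]1C1CC1`. The step drawn here, read from left to right, is a 1,3-dipolar cycloaddition of a nitrile ylide to an alkene.

What is the ylide? Take `[CH:3]#[N+:7][CH2-:1]`, a chain of three heavy atoms. C3 carries one hydrogen and a triple bond to N7, N7 carries the formal positive charge, and C1 is a methylene end with the formal negative charge.

And its partner? In `O=[N+]([O-])/[CH:5]=[CH:9]/C1CC1`, C5 and C9 share the double bond, and each has one hydrogen. C5 bears the nitro group and C9 bears the cyclopropyl group. That group is a three-membered carbon ring. As drawn, the two groups stand trans across the double bond.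

Which atoms meet? Read the labels across the arrow. The two ends of the ylide chain each join a carbon of the alkene: C3 joins C9, the carbon with the cyclopropyl group, and C1 joins C5, the carbon with the nitro group. So two bonds form, C3-C9 and C1-C5, and C9-C5 drops to a single bond.

What is new in `O=[N+]([O-])[C@H:5]1[CH2:1][N:7]=[CH:3][C@@H:9]1C1CC1`? It has a five-membered ring with one nitrogen in it, and that ring holds one carbon-nitrogen double bond where the ylide had its triple bond. The formal charges of the ylide are gone, and C5 and C9 are now stereocentres.

Barriers from the complex of the two partners, in electronic energy, in the gas phase, on geometries optimised at B3LYP-D3(BJ)/def2-SVP. Counted from the separated molecules this step's barrier at M06-2X/def2-TZVP is 0.9 kcal/mol: the two first bind to a complex 6.1 kcal/mol below them, and it is from that complex that the climb to the saddle point starts; so the barriers here count from it. This step's barrier reads 7.0 kcal/mol at M06-2X/def2-TZVP and 7.6 kcal/mol at ωB97M-V/def2-TZVP, a move by +0.6 kcal/mol. Over 193 steps of the class, computed alike, that change has a median of 0.0 kcal/mol; its middle eight tenths run from -0.3 kcal/mol to +0.5 kcal/mol: this step lies over the upper end of that span. The class's median move, 0.0 kcal/mol, is small: what counts on a next step of this class computed alike is the allowance: the barrier at M06-2X/def2-TZVP with the median added came within 0.5 kcal/mol of the barrier at ωB97M-V/def2-TZVP in eight of ten or more of these steps. For this step the sum is 7.0 kcal/mol and the barrier at ωB97M-V/def2-TZVP 7.6 kcal/mol: 0.6 kcal/mol apart, outside the allowance; with nothing added the two barriers lie 0.6 kcal/mol apart; this step is itself among the 193 steps counted.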